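Which bonds have to be made and broken among the named atoms of `Cc1ccc([C:2]2=[CH:8][CH2:9]C[CH2:1]2)cc1>>Cc1ccc([C:2]2=[CH:1]C[CH:9]=[CH:8]2)cc1.[H][H]`?

As drawn, from left to right, this step is a loss of dihydrogen from a five-membered ring (a 1,4-elimination across the ring).

H9-H1 forms, C9-H9 breaks and C1-H1 breaks. That is two carbon-hydrogen bonds broken and one new bond made between two hydrogen atoms.

What is the molecule that carries these atoms? The reactant, `Cc1ccc([C:2]2=[CH:8][CH2:9]C[CH2:1]2)cc1`, is a cyclopentene with a para-methylphenyl group on its alkene carbon C2. Its ring runs from C2 to C8, on to C9, through an unlabelled methylene carbon to C1, and back to C2. The double bond of the ring lies between C2 and C8.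

What sits at the reacting atoms? C1 and C9 are both methylene carbons. H1 is one of the two hydrogens on C1, and H9 is one of the two hydrogens on C9. The unlabelled methylene carbon is bonded to both C1 and C9, and none of the bond changes touches it. C1 has C2 as its other ring neighbour, and C9 has C8. C8 carries one hydrogen. C2 carries no hydrogen, and its substituent is the aryl group, with the methyl group on the ring position para to C2.

What becomes of the five-membered ring? C9-C8 rises to a double bond, C2-C1 rises to a double bond, and C8-C2 drops to a single bond. The product `Cc1ccc([C:2]2=[CH:1]C[CH:9]=[CH:8]2)cc1` is a cyclopentadiene whose two double bonds are joined through C8-C2, with the aryl group on C2. C1 and C9 now bear one hydrogen each, and the unlabelled methylene carbon stands between them. H9 and H1 leave as dihydrogen, `[H][H]`.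

Counted from the reactant at its lowest located minimum; in this class one molecule passes through the saddle point; all at B3LYP-D3(BJ)/def2-SVP, geometries and harmonic frequencies too, as an ideal gas at 298.15 K and 1 atm. Added here are the changes in zero-point energy and thermal enthalpy and the entropy term, which is minus the temperature times the change in entropy. This reaction's barrier: 61.1 kcal/mol in electronic energy, 55.6 kcal/mol in free energy; the correction is -5.5 kcal/mol. In the 159 reactions counted for this class the median correction is -4.1 kcal/mol, four in five from -4.8 kcal/mol to -3.7 kcal/mol; here it lies under that range. For a further reaction of the class: its electronic barrier less 4.1 kcal/mol, margin 0.7 kcal/mol: enough in at least four of five counted reactions. Here: 57.0 kcal/mol with the median correction, 55.6 kcal/mol by the calculation: 1.4 kcal/mol apart, outside the margin.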